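`O=C1CC[N+:5](=[CH2:8])[N-:9]1.Fc1ccc([C:7]#[CH:2])cc1>>O=C1CC[N:5]2[CH2:8][C:7](c3ccc(F)cc3)=[CH:2][N:9]12`

`O=C1CC[N+:5](=[CH2:8])[N-:9]1.CC(C)(C)[C:7]#[CH:2]>>CC(C)(C)[C:7]1=[CH:2][N:9]2C(=O)CC[N:5]2[CH2:8]1`

Taken from left to right as drawn, each of the two reactions is a 1,3-dipolar cycloaddition of an azomethine imine to an alkyne.

One group is different between the two reactions: C7 carries a 4-fluorophenyl ring in the 4-fluorophenyl member and a tert-butyl group in the tert-butyl member. On the left-hand side of each stand two molecules. The shared one is the azomethine imine, a five-membered ring holding a carbonyl group, two methylene groups and two adjacent nitrogens. Its N5 bears a plus charge and, through a double bond, an exocyclic methylene, C8; its N9 bears a minus charge and is bonded to the carbonyl carbon. The other molecule is a terminal alkyne, C7 triple-bonded to C2, with a hydrogen on C2. On the right-hand side of each stands one molecule with no formal charges: two five-membered rings sharing a nitrogen-nitrogen bond. Two bonds are new on that side: C8-C7 forms and N9-C2 forms. C8-N5 drops to a single bond, and C7-C2 drops to a double bond. No bond between two atoms is gone. The changed group sits directly on C7 on both sides: on the left-hand side on an alkyne carbon, on the right-hand side on a ring carbon of the new double bond, with C8 and C2 as its ring neighbours. C7 is itself an atom whose bonds change, one end of both C8-C7 and C7-C2.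

A reaction energy is, for both members, the difference between the separate, relaxed molecules of the two sides, left-hand side subtracted from right-hand side; neither the level nor the medium changes: each number is a reaction energy at B3LYP-D3(BJ)/def2-SVP in the gas phase; the four numbers rest on the structures optimised at B3LYP-D3(BJ)/def2-SVP, on which the harmonic frequencies are computed at the same level; lower means more negative or less positive, and a lower member is named only where the two differ by more than 1.0 kcal/mol; each free energy is that of ideal gases at 1 atm and 298.15 K; both reactions join two molecules into one; the entropy lost with the free motion of two molecules enters only the free energy, with a plus sign.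

In electronic energy the reaction energy of the 4-fluorophenyl member is -61.9 kcal/mol and that of the tert-butyl member -60.3 kcal/mol; the difference comes to 1.6 kcal/mol, and the lower value belongs to the 4-fluorophenyl member.

The reaction energies in free energy are -44.0 kcal/mol (the 4-fluorophenyl member) and -42.2 kcal/mol (the tert-butyl member), so that the 4-fluorophenyl member lies 1.8 kcal/mol lower.

The difference, the tert-butyl member's reaction energy less the 4-fluorophenyl member's, is itself a reaction energy: that of a formal exchange, the tert-butyl member's reaction run forwards and the 4-fluorophenyl member's run backwards.

The shifts from electronic energy to free energy are +17.9 kcal/mol (the 4-fluorophenyl member) and +18.1 kcal/mol (the tert-butyl member); the difference was +1.6 kcal/mol and becomes +1.8 kcal/mol: a change of 0.2 kcal/mol.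

Within the class (263 counted pairs from 257 reactions), signs aside, the median is 18.0 kcal/mol for a reaction energy's shift and 0.5 kcal/mol for a difference's change, and 1.0 kcal/mol bounds the change in eight pairs out of ten; a lower member can be named in electronic energy in 197 pairs: in free energy the same member is lower in 194, the other in none, and the call is too close in 3; the pairs counted for the class include this pair.

Looking ahead to the next pair of this class, take the difference in free energy to be its value in electronic energy: within 1.0 kcal/mol of that value eight times out of ten; the ranking is kept in 194 of 197 ranked pairs; for a single reaction energy the median shift is 18.0 kcal/mol: at least twice a difference's 0.5 kcal/mol; the counts compare one setting with the other and give no verdict on the harmonic treatment.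

In this pair the difference changes by 0.2 kcal/mol, within the rule's 1.0 kcal/mol; the ranking is the same both times: the 4-fluorophenyl member lies lower in electronic energy and in free energy.

How often such an estimate holds was counted on some computed cases of the class; for further cases it may hold less often.

B3LYP-D3(BJ)/def2-SVP puts the electronic reaction energies too low: on the same geometries ωB97M-V/def2-TZVP gives -59.0 kcal/mol for the 4-fluorophenyl member and -58.1 kcal/mol for the tert-butyl member.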